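`CC(=O)[N-:2]/[N+:7](C)=[N:4]/C.c1ccc([C:3]#[CH:6])nc1>>CC(=O)[N:2]1[N:7](C)[N:4](C)[CH:6]=[C:3]1c1ccccn1`

`CC(=O)[N-:2]/[N+:7](C)=[N:4]/C.c1coc([C:3]#[CH:6])c1>>CC(=O)[N:2]1[N:7](C)[N:4](C)[CH:6]=[C:3]1c1ccco1`

Taken from left to right as drawn, the one reaction is a 1,3-dipolar cycloaddition of an azimine to an alkyne and so is the other.

Single change between the two: the ring on the alkyne. The 2-pyridyl member carries a six-membered ring with one nitrogen, the 2-furyl member a five-membered ring with one oxygen; in each, the ring carbon bonded to C3 is the neighbour of that heteroatom. Left-hand side, for either member: two separate molecules. One is the azimine, three nitrogens in a row, N2, N7 and N4, with a negative charge drawn on N2, which bears an acetyl group, a positive charge on N7, which bears a methyl group, and a second methyl group on N4. The other is the terminal alkyne, with C6 bearing its hydrogen and C3 bearing the ring. Right-hand side: one molecule with no formal charges. It contains a new five-membered ring of N2, N7, N4, C6 and C3. Two bonds form, the same two in both members: N4-C6 and N2-C3. N4-N7, double on the left, drops to a single bond. C6-C3, triple on the left, is a double bond on the right. No pair of atoms loses its bond altogether. The changed group stands directly on C3 on both sides, so it sits on an atom whose bonds change: on the left at the end of the alkyne, on the right on a carbon of the new ring, bonded to N2 and C6.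

Lower means more negative or less positive, and a lower member is named only where the two differ by more than 1.0 kcal/mol; right-hand side less left-hand side, taken between the separate, relaxed molecules of the two sides: that is either member's reaction energy; gas phase and electronic energy are common to the four reaction energies; at neither level is a structure relaxed again: reactants and products stand as optimised at B3LYP-D3(BJ)/def2-SVP.

At B3LYP/def2-SVP, -60.6 kcal/mol is computed as the reaction energy of the 2-pyridyl member, -58.6 kcal/mol as that of the 2-furyl member, so that the 2-pyridyl member lies 2.0 kcal/mol lower.

The reaction energies at B3LYP-D3(BJ)/def2-SVP are -69.8 kcal/mol (the 2-pyridyl member) and -67.3 kcal/mol (the 2-furyl member): the 2-pyridyl member is lower in reaction energy by 2.5 kcal/mol.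

The 2-furyl member's reaction energy less the 2-pyridyl member's equals the energy of an exchange on paper, in which the 2-furyl member's reaction runs forwards and the 2-pyridyl member's backwards.

Between B3LYP/def2-SVP and B3LYP-D3(BJ)/def2-SVP the shifts in reaction energy are -9.2 kcal/mol for the 2-pyridyl member, -8.7 kcal/mol for the 2-furyl member; that takes the difference from +2.0 kcal/mol to +2.5 kcal/mol: a change of 0.5 kcal/mol.

Within the class (570 counted pairs from 377 reactions), the median sizes are 8.0 kcal/mol for the shift of a reaction energy and 0.4 kcal/mol for the change of a difference; in eight pairs out of ten the change stays at 0.9 kcal/mol or less; for the 460 pairs that can be ranked at B3LYP/def2-SVP, the ranking at B3LYP-D3(BJ)/def2-SVP is the same in 424, reversed in none and too close to call in 36; this pair is part of that count.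

In the case of one more pair from this class, the difference at B3LYP/def2-SVP serves as the estimate at B3LYP-D3(BJ)/def2-SVP, to within 0.9 kcal/mol eight times out of ten; of the 460 ranked pairs the ranking survives in 424; one reaction energy alone shifts by 8.0 kcal/mol in the median, at least double the 0.4 kcal/mol of a difference; agreement between the two settings is counted; the accuracy of either level is a separate matter.

Carried over unchanged, this pair's difference would be off by 0.5 kcal/mol, within the 0.9 kcal/mol allowed; at B3LYP/def2-SVP as at B3LYP-D3(BJ)/def2-SVP, the lower reaction energy belongs to the 2-pyridyl member.

How often such an estimate holds was counted on some computed cases of the class; for further cases it may hold less often.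

With the geometries unchanged, a better level, ωB97M-V/def2-TZVP, gives reaction energies of -67.2 kcal/mol for the 2-pyridyl member and -65.0 kcal/mol for the 2-furyl member.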